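`COC(=O)[C:7](S(C)(=O)=O)=[N+:9]=[N-:6].N#CC[C:3]#[CH:1]>>COC(=O)[C@@:7]1(S(C)(=O)=O)[N:9]=[N:6][C:3](CC#N)=[CH:1]1`

`CC[C:7](C(=O)OC)=[N+:9]=[N-:6].N#CC[C:3]#[CH:1]>>CC[C@:7]1(C(=O)OC)[N:9]=[N:6][C:3](CC#N)=[CH:1]1`

Each of the two reactions drawn here, read from left to right, is a 1,3-dipolar cycloaddition of a diazo compound to an alkyne.

One group is swapped between the two drawings: where the methylsulfonyl member has a methylsulfonyl group on C7, the ethyl member has an ethyl group. In both members C7 also carries a methyl ester group and the diazo unit, with N9 bonded to C7, a formal plus charge on N9 and a formal minus charge on the end nitrogen, N6. The partner is one small terminal alkyne for both reactions. C1 is its end carbon, with a hydrogen, and C3 is the inner alkyne carbon, which carries a methylene group ending in a cyano group.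

Two bonds form: C7-C1 joins the diazo carbon to the alkyne end, and N6-C3 joins the end nitrogen to the inner alkyne carbon. The drawing shows no bond broken outright. C7-N9 drops to a single bond, and C1-C3 goes from triple to double. The swapped group is bonded directly to C7, so it stands on an atom that gains a bond.

Each product is a five-membered ring of C7, N9, N6, C3 and C1, with double bonds N9 to N6 and C3 to C1. C7 is now a ring carbon, drawn as a stereocentre, holding the ester and the swapped group. C3 holds the methylene and cyano arm.

For either member a barrier is the height above the separated molecules; both kinds of energy are asked on one set of geometries, optimised at B3LYP-D3(BJ)/def2-SVP, with the harmonic frequencies from there; the numbers compared are barriers at B3LYP-D3(BJ)/def2-SVP in the gas phase; gaps of 1.0 kcal/mol or less are left uncalled; to get the zero-point-corrected energy, the harmonic vibrations' zero-point energy is added to the electronic energy.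

The methylsulfonyl member comes to a barrier of 14.3 kcal/mol in electronic energy, the ethyl member to one of 11.7 kcal/mol: the two lie 2.6 kcal/mol apart, and the ethyl member has the lower barrier.

In the zero-point-corrected energy the barrier is 14.9 kcal/mol for the methylsulfonyl member and 12.3 kcal/mol for the ethyl member, a gap of 2.6 kcal/mol with the ethyl member as the lower.

Going from electronic energy to the zero-point-corrected energy, the barrier of the methylsulfonyl member moves by +0.6 kcal/mol, that of the ethyl member by +0.6 kcal/mol: taken as the ethyl member's barrier less the methylsulfonyl member's, the gap is -2.6 kcal/mol before the change and after, no move to the tenth.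

Taking the counted pairs of the class together, 327 pairs of 313 reactions, the median size of a barrier's move is 1.1 kcal/mol, that of a gap's move 0.2 kcal/mol; 0.3 kcal/mol or less holds for eight of ten gaps; where the gap is called in electronic energy, in 226 pairs, the order holds in the zero-point-corrected energy in 219, turns in none and is too close to call in 7; this pair is among those counted.

For a further pair of this class, the gap in the zero-point-corrected energy is estimated as the gap in electronic energy, plus or minus 0.3 kcal/mol in eight cases of ten; against a gap's 0.2 kcal/mol, a barrier's own median move is 1.1 kcal/mol: twice as much or more; these numbers leave aside how near the harmonic treatment comes to the truth.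

Worked on this pair: a move of 0.0 kcal/mol, within the 0.3 kcal/mol that eight of ten keep; the ethyl member has the lower barrier in electronic energy and in the zero-point-corrected energy alike: the order holds.

How often such an estimate holds was counted on some computed cases of the class; for further cases it may hold less often.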